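`C=C[N:8]=[N+:7]=[N-:4].C1COC(C[C:2]#[CH:3])O1`

Let us begin with what stays the same in both reactions. The azide `C=C[N:8]=[N+:7]=[N-:4]` is the same molecule each time, with a vinyl group on N8 and N4 at its open end. The alkyne end is the same too: C3 carries a hydrogen, is triple-bonded to C2, and C2 carries a methylene carbon. Here is the reaction with the 1,3-dioxolan-2-yl group: `C=C[N:8]=[N+:7]=[N-:4].C1COC(C[C:2]#[CH:3])O1>>C=C[n:8]1[n:7][n:4][c:2](CC2OCCO2)[cH:3]1`. With the trifluoromethoxy group you get `C=C[N:8]=[N+:7]=[N-:4].FC(F)(F)OC[C:2]#[CH:3]>>C=C[n:8]1[n:7][n:4][c:2](COC(F)(F)F)[cH:3]1`. Two new bonds form in each, N8-C3 and N4-C2. Each product carries a five-membered ring.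

So what is changed? The group on that methylene carbon. In `[CH:3]#[C:2]CC1OCCO1` it is the 1,3-dioxolan-2-yl group, joined through the ring carbon that sits between two oxygens; in `[CH:3]#[C:2]COC(F)(F)F` it is the trifluoromethoxy group, joined through its oxygen. The methylene carbon stands between either group and C2, so the change sits one atom further off than the neighbour of a bond-forming atom.

That leaves you with some open questions. How high is each barrier? Where do the two new bonds stand at each transition state? Where does each reaction end?

For the energies, unless something else is named, an energy here is an electronic energy at ωB97M-V/def2-TZVP on geometries from B3LYP-D3(BJ)/def2-SVP in the gas phase and a barrier is counted from the separated molecules. In the calculation, from the trifluoromethoxy member to the 1,3-dioxolan-2-yl member the barrier in electronic energy above the separated molecules at ωB97M-V/def2-TZVP//B3LYP-D3(BJ)/def2-SVP in the gas phase goes up by 2.6 kcal/mol, from 18.4 kcal/mol to 21.0 kcal/mol.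

Now the transition states. For the progress of a bond, by bond order is meant the Wiberg bond order in the IAO basis, at B3LYP-D3(BJ)/def2-SVP. The changed group hangs on the carbon next to C2. The bond to ask about next is therefore N4-C2. How long is it? N4-C2 at the transition state of the 1,3-dioxolan-2-yl member, 2.16 Å, is shorter than that bond at the transition state of the trifluoromethoxy member, 2.20 Å. And the other new bond? N8-C3 at the transition state of the 1,3-dioxolan-2-yl member, 2.22 Å, is longer than that bond at the transition state of the trifluoromethoxy member, 2.18 Å.

Now hold each member against itself. N8-C3 at the transition state of the 1,3-dioxolan-2-yl member, 2.22 Å, is longer than N4-C2, 2.16 Å, and N8-C3 at the transition state of the trifluoromethoxy member, 2.18 Å, and N4-C2, 2.20 Å, are about the same. Which bond has come further by bond order? At the transition state of the 1,3-dioxolan-2-yl member, N4-C2 and N8-C3 are about equally far along, and at the transition state of the trifluoromethoxy member, N8-C3 and N4-C2 are about equally far along. Side by side, the two members are about the same in the mean share of their change in bond order that the two forming bonds have made and the synchronicity, all at the transition state. And where on the path does each transition state stand? In the calculation, the transition state is early in both members.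

Where does the step end? At the end of the path, the reaction energy in electronic energy between the separate, relaxed molecules of the two sides at ωB97M-V/def2-TZVP//B3LYP-D3(BJ)/def2-SVP in the gas phase for the 1,3-dioxolan-2-yl member, -73.3 kcal/mol, is higher than that for the trifluoromethoxy member, -74.7 kcal/mol. Finally, set this beside the barriers you have seen: the barrier in electronic energy above the separated molecules at B3LYP-D3(BJ)/def2-SVP in the gas phase for the 1,3-dioxolan-2-yl member, 14.9 kcal/mol, is higher than that for the trifluoromethoxy member, 12.2 kcal/mol.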